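`FC(F)(F)[C:9]([CH:3]=[C:6]=[O:4])=[O:10].C[C:2]#[CH:1]>>C[c:2]1[c:6](=[O:4])[cH:3][c:9](C(F)(F)F)[o:10][cH:1]1`

`FC(F)(F)[C:9]([CH:3]=[C:6]=[O:4])=[O:10].Fc1ccc([C:2]#[CH:1])cc1>>Fc1ccc(-[c:2]2[c:6](=[O:4])[cH:3][c:9](C(F)(F)F)[o:10][cH:1]2)cc1`

Taken from left to right as drawn, each of the two reactions is a [4+2] cycloaddition of an alpha-oxoketene with an alkyne to a 4H-pyran-4-one.

In both reactions the left-hand side holds the same alpha-oxoketene. C9 carries the trifluoromethyl group and a double bond to O10, and a single bond joins it to C3; C3 is doubly bonded to C6, which is doubly bonded to O4. Beside this molecule stands a terminal alkyne, with a hydrogen on C1 and a triple bond between C1 and C2. The right-hand side of each reaction is one molecule, with a six-membered ring of five carbons and one oxygen. Two new bonds close this ring: O10-C1 forms and C6-C2 forms. The ring runs through C1, C2, C6, C3, C9 and O10. C9-C3 rises to a double bond. O10-C9 drops to a single bond, and C3-C6 drops to a single bond. The triple bond C1-C2 is a double bond on the right-hand side. No two atoms bonded on the left-hand side are parted on the right-hand side.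

The one group that is changed sits on C2: a methyl group in the methyl member, a 4-fluorophenyl group in the 4-fluorophenyl member. On the left-hand side it stands on an alkyne carbon whose bonds change. On the right-hand side it stands on the same atom, now a ring carbon between C1 and C6. The fluorine of the 4-fluorophenyl group occupies the para position of its benzene ring, away from the atoms whose bonds change.

Reactants and products keep the structures optimised at B3LYP-D3(BJ)/def2-SVP, at whichever level their energy is computed; gas phase and electronic energy are common to the four reaction energies; one definition serves both members: right-hand side less left-hand side, taken between the separate, relaxed molecules of the two sides; reaction energies are ranked with their signs, the more negative being the lower, and not ranked at 1.0 kcal/mol or less apart.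

At M06-2X/def2-TZVP the reaction energy of the methyl member is -56.6 kcal/mol and that of the 4-fluorophenyl member -54.7 kcal/mol; the two differ by 1.9 kcal/mol, with the methyl member the lower.

The methyl member has a reaction energy of -56.3 kcal/mol at ωB97M-V/def2-TZVP, the 4-fluorophenyl member one of -54.8 kcal/mol: the methyl member is lower in reaction energy by 1.5 kcal/mol.

The difference, the 4-fluorophenyl member's reaction energy less the methyl member's, is what a formal exchange would cost or give: the 4-fluorophenyl member's reaction forwards together with the methyl member's backwards.

The shifts from M06-2X/def2-TZVP to ωB97M-V/def2-TZVP are +0.3 kcal/mol (the methyl member) and -0.1 kcal/mol (the 4-fluorophenyl member); with its sign, the difference is +1.9 kcal/mol before and +1.5 kcal/mol after the change, 0.4 kcal/mol apart.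

From 231 reactions of this class 335 pairs were formed and counted: by size, reaction energies shift by 0.5 kcal/mol in the median and differences change by 0.3 kcal/mol; eight in ten differences change by no more than 0.6 kcal/mol; a lower member can be named at M06-2X/def2-TZVP in 215 pairs: at ωB97M-V/def2-TZVP the same member is lower in 203, the other in none, and the call is too close in 12; the pairs counted for the class include this pair.

In the case of one more pair from this class, estimate the difference at ωB97M-V/def2-TZVP by the one at M06-2X/def2-TZVP; eight times out of ten the two lie within 0.6 kcal/mol; of the 215 ranked pairs the ranking survives in 203; a difference changes by 0.3 kcal/mol in the median, a reaction energy on its own shifts by 0.5 kcal/mol: more, though not twice as much; agreement between the two settings is counted; the accuracy of either level is a separate matter.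

This pair's own difference changes by 0.4 kcal/mol between the two settings, within the rule's 0.6 kcal/mol; and the methyl member keeps the lower reaction energy from M06-2X/def2-TZVP to ωB97M-V/def2-TZVP.

How often such an estimate holds was counted on some computed cases of the class; for further cases it may hold less often.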